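`CC(O[CH:3]([NH2:8])[CH2:6]C)[C:7](O)=[O:1]`

Student: What happens to the atoms of this step, and how far is its barrier corrected?

Tutor: Begin with the ring of atoms in which the bonds change: at the saddle point it has six atoms, C3, C6, C7, O1, H8 and N8. The reaction as drawn carries those labels except H8, a hydrogen that starts on N8: `CC(O[CH:3]([NH2:8])[CH2:6]C)[C:7](O)=[O:1]>>[H]/[N:8]=[CH:3]/OC(C)[C:7](O)([OH:1])[CH2:6]C`. A class here gathers steps in which the same bonds change; in this step a carbon-carbon bond forms, a hydrogen-oxygen bond forms, a carbon-carbon bond breaks, a hydrogen-nitrogen bond breaks, a carbon-nitrogen single bond becomes a double bond and a carbon-oxygen double bond becomes a single bond; its fellow members are steps that start from one molecule, from a public data set, recomputed here. For the class it counts which bonds change and which of them share an atom, nothing else in the molecule; no member has more than 10 non-hydrogen atoms.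

Take the reactant from its structure. C3 is a carbon with one hydrogen and three further neighbours: the amino nitrogen N8, an ether oxygen, and C6, the methylene end of an ethyl group. N8 carries two hydrogens, and H8 is one of them. The ether oxygen leads on to a carbon that bears a methyl group and the carboxylic acid carbon C7. C7 holds a hydroxyl group and the doubly bonded O1.

C3-C6 breaks and C6-C7 forms. N8-H8 breaks and O1-H8 forms. C3-N8 rises to a double bond, and C7-O1 drops to a single bond. In the product, the ethyl group stands on C7, which also bears two hydroxyl groups, one of them made of O1 and H8. C3 bears one hydrogen and a double bond to N8, and N8 has one hydrogen left.

In this class one molecule passes through the saddle point; its barriers here are measured from the minimum at the reactant end of the path, at B3LYP-D3(BJ)/def2-SVP, gas phase, on that level's own geometries and harmonic frequencies. The energy that vibrations keep at absolute zero, the zero-point energy, differs between starting point and saddle point: that difference is added to the electronic barrier. -2.7 kcal/mol: that is the correction of this step, whose barrier is 62.6 kcal/mol in electronic energy and 59.9 kcal/mol with zero-point energy. In the 53 steps counted for this class the median correction is -3.3 kcal/mol, four in five from -4.6 kcal/mol to -1.9 kcal/mol; this step's correction lies inside that range. On a further step of the class take 3.3 kcal/mol off the electronic barrier and keep a margin of 1.4 kcal/mol: that held in at least four of five counted steps. Here: 59.3 kcal/mol with the median correction, 59.9 kcal/mol by the calculation: 0.6 kcal/mol apart, inside the margin. On the same geometries the more reliable ωB97M-V/def2-TZVP gives this step an electronic barrier of 70.6 kcal/mol.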